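`O=[c:8]1[o:1][c:3](-c2ccc(-c3cccc(F)c3)o2)[n:7][s:2]1`

A furan ring sits on C3 of the reactant and an exocyclic carbonyl oxygen on C8, in the reaction as drawn: `O=[c:8]1[o:1][c:3](-c2ccc(-c3cccc(F)c3)o2)[n:7][s:2]1>>O=[C:8]=[O:1].Fc1cccc(-c2ccc([C:3]#[N+:7][S-:2])o2)c1`. The step drawn here, read from left to right, is a loss of carbon dioxide from a 1,3,4-oxathiazol-2-one to a nitrile sulfide.

The reactant `O=[c:8]1[o:1][c:3](-c2ccc(-c3cccc(F)c3)o2)[n:7][s:2]1` is built on a five-membered ring whose atoms run C8, O1, C3, N7, S2 and back to C8. C8 is the ring's carbonyl carbon, with O1 and S2 as its ring neighbours. C3 has O1 and N7 as its ring neighbours, and its one substituent is the furan, joined through a furan carbon next to the furan oxygen. The carbon on the other side of that furan oxygen carries a phenyl ring, and this phenyl ring bears one fluorine, meta to its link with the furan. N7 and S2 are bonded to each other and carry no substituent. None of the five ring atoms bears a hydrogen.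

Two bonds break, C3-O1 and S2-C8, and no bond forms between atoms that were unbonded in the reactant. The ring therefore opens at two places and gives two molecules. C8, O1 and the exocyclic oxygen make up carbon dioxide, in which C8-O1 rises to a double bond. The second product `Fc1cccc(-c2ccc([C:3]#[N+:7][S-:2])o2)c1` has a linear-drawn chain of C3, N7 and S2 on the furan: C3-N7 is a triple bond there, N7 bears a formal positive charge, and S2, now terminal, bears a formal negative charge.

Gas phase, electronic energies, barriers from the reactant at its lowest located minimum; the geometries come from B3LYP-D3(BJ)/def2-SVP. From B3LYP-D3(BJ)/def2-SVP to B3LYP-D3(BJ)/def2-TZVP this step's barrier goes from 35.2 kcal/mol to 34.8 kcal/mol: by -0.4 kcal/mol. Eight of ten of the 97 steps of its class computed alike show a move between -0.8 kcal/mol and -0.3 kcal/mol, with a median of -0.6 kcal/mol: this step lies inside that span. What to allow for on a next step of this class computed alike: 0.3 kcal/mol around the barrier at B3LYP-D3(BJ)/def2-SVP with the class's median added, as in eight of ten or more of these steps. For this step the sum is 34.6 kcal/mol and the barrier at B3LYP-D3(BJ)/def2-TZVP 34.8 kcal/mol: 0.2 kcal/mol apart, within the allowance. With the geometries unchanged, a better level, ωB97M-V/def2-TZVP, gives this step a barrier of 43.4 kcal/mol.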